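The starting structure `C[C@H:5]1[CH:4]=[C:8](C2CCCC2)[CH2:7][S:9]1(=O)=O` has a five-membered ring. S9 carries two oxygens and is bonded to C5 and to C7. C5 bears a methyl group and one hydrogen, and its other ring neighbour is C4, which carries one hydrogen. C7 is a methylene group with two hydrogens. C8 is joined to C7, is double-bonded to C4, and bears the cyclopentyl group through one carbon of that second ring. Of the two ring carbons on sulfur, C5 therefore has the methyl substituent and C7 has none.

What can this ring lose? Both paths break C5-S9 and C7-S9 in the same step, and S9 leaves with its two oxygens as sulfur dioxide, `O=S=O`. C5-C4 rises to a double bond, C8-C7 rises to a double bond, and C4-C8 drops to a single bond. The list of changing bonds is the same on both paths. The paths go by the name of the new double bond at C5 and C4: the E-alkene path ends at the diene `[CH2:7]=[C:8](/[CH:4]=[CH:5]/C)C1CCCC1`, and the Z-alkene path ends at the diene `[CH2:7]=[C:8](/[CH:4]=[CH:5]\C)C1CCCC1`. In each diene C7 is a methylene end, C5 keeps its methyl group, and C8 keeps the cyclopentyl group.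

What could tell two paths with the same bond changes apart? The forecaster reasoned that they would differ only in how C5 turns as its bond to sulfur breaks. It reasoned that an outward turn would give the E-alkene and an inward turn the Z-alkene. The forecaster thought that C7 and the cyclopentyl group on C8 would not separate the two modes. It reasoned that the methyl group on C5 would decide the matter. An inward turn would carry that group over the interior of the forming diene, toward C7 and the departing sulfur dioxide. An outward turn would leave it in a comfortable terminal position. The forecaster expected that the E-alkene path would have the clearly lower barrier. It guessed a size for the gap as well.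

Energies are given in electronic energy at ωB97M-V/def2-TZVP//B3LYP-D3(BJ)/def2-SVP in the gas phase, unless something else is named, and a barrier is counted from the reactant at its lowest located minimum. The blind forecast that the E-alkene path would have the lower barrier holds: the barrier in electronic energy above the reactant at its lowest located minimum at ωB97M-V/def2-TZVP//B3LYP-D3(BJ)/def2-SVP in the gas phase on the Z-alkene path, 39.4 kcal/mol, is higher than that on the E-alkene path, 33.3 kcal/mol. On the size of the gap, the blind forecast of 3.0 kcal/mol for the gap by which the E-alkene path would lie below the other, both barriers taken in electronic energy above the reactant at its lowest located minimum at ωB97M-V/def2-TZVP//B3LYP-D3(BJ)/def2-SVP in the gas phase, came out 3.1 kcal/mol too small.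

How do the two paths stand side by side? The E-alkene path is favoured over the Z-alkene path, of the paths computed. In the calculation, the barrier in electronic energy above the reactant at its lowest located minimum at ωB97M-V/def2-TZVP//B3LYP-D3(BJ)/def2-SVP in the gas phase of the Z-alkene path lies 6.1 kcal/mol above that of the E-alkene path. A second pair of barriers comes from the method of the geometries: the barrier in electronic energy above the reactant at its lowest located minimum at B3LYP-D3(BJ)/def2-SVP in the gas phase on the Z-alkene path, 23.6 kcal/mol, is higher than that on the E-alkene path, 18.7 kcal/mol. And the two product sides? The reaction energy in electronic energy between the separate, relaxed molecules of the two sides at ωB97M-V/def2-TZVP//B3LYP-D3(BJ)/def2-SVP in the gas phase on the E-alkene path, 19.6 kcal/mol, is lower than that on the Z-alkene path, 21.8 kcal/mol.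

What do the two transition states look like? The charges are IAO charges and the bond orders are of Wiberg's kind, in the IAO basis, at B3LYP-D3(BJ)/def2-SVP. The transition state is central in both paths. The E-alkene saddle point shows C5-S9 at 2.49 Å and C7-S9 at 2.13 Å at the E-alkene transition state, and at the E-alkene transition state, C5-S9 is further along than C7-S9. The Z-alkene saddle point shows C5-S9 at 2.45 Å and C7-S9 at 2.23 Å at the Z-alkene transition state.

How do the two saddle points compare, bond by bond? For the bond from sulfur to C5, C5-S9 at the Z-alkene transition state, 2.45 Å, is shorter than that bond at the E-alkene transition state, 2.49 Å. For the bond from sulfur to C7, C7-S9 at the E-alkene transition state, 2.13 Å, is shorter than that bond at the Z-alkene transition state, 2.23 Å. The two paths are about the same in the charge on C5 and the charge on S9, all at the transition state.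

Does the C7-S9 distance at the transition state go along with the barrier here?

In this pair the lower barrier in electronic energy above the reactant at its lowest located minimum at ωB97M-V/def2-TZVP//B3LYP-D3(BJ)/def2-SVP in the gas phase goes with the shorter C7-S9 distance at the transition state.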